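This case begins at the reactant end of the path, with two molecules that share no bond. One is `C[C:4]#[N+:7][S-:9]`: a methyl group on C4, a triple bond from C4 to N7, and S9 joined to N7, with the positive formal charge on N7 and the negative one on S9. The other is `[CH2:8]=[C:1](C=O)CC`: C1 carries an ethyl group and a formyl group and is joined by a double bond to C8, a methylene end. With its labels, the step is drawn as `C[C:4]#[N+:7][S-:9].CC[C:1](C=O)=[CH2:8]>>CC[C@@:1]1(C=O)[C:4](C)=[N:7][S:9][CH2:8]1`.

The step drawn here, read from left to right, is a 1,3-dipolar cycloaddition of a nitrile sulfide to an alkene.

Reading the two sides against each other gives the bond changes. Two bonds form, C4-C1 and S9-C8. C1-C8 drops to a single bond, and C4-N7, drawn as a triple bond on the left, is drawn as a double bond on the right. N7 gains no new partner and stays between C4 and S9. The formal charges of the left side are absent on the right. C1 ends with four carbon neighbours, and the product is drawn with a defined configuration at that centre. The product as drawn, `CC[C@]1(C=O)CSN=C1C`, holds a five-membered ring, with the formyl and ethyl groups outside it.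

What the structures leave open can be put as questions. Where on the path does the transition state lie? How high does it stand? Does the path pass through an intermediate? Do the two new bonds change together, or one after the other?

Throughout, the level is B3LYP-D3(BJ)/def2-SVP in the gas phase and the energies are given in electronic energy, unless something else is named; a barrier is counted from the complex of the two partners. For the bonds, by bond order is meant the Wiberg bond order in the IAO basis, by charge the IAO charge.

The atoms to look at are the two pairs that the drawn product shows bonded, C4 with C1 and S9 with C8. 3% into the stretch of the path in which the bonds change, the electronic energy at B3LYP-D3(BJ)/def2-SVP in the gas phase stands at 3.1 kcal/mol above the complex of the two partners; C4-C1 is 2.83 Å long (bond order 0.03), S9-C8 is 2.82 Å long (0.13).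

Which place on this stretch holds the saddle point? The transition state lies at 44% of the stretch of the path in which the bonds change. Judged by how far the bond changes have come, the transition state is early. How high does it stand? The climb to this saddle point comes out as a barrier of 9.6 kcal/mol in electronic energy above the complex of the two partners at B3LYP-D3(BJ)/def2-SVP in the gas phase. Beside it stands a barrier of 11.2 kcal/mol in electronic energy above the complex of the two partners at ωB97M-V/def2-TZVP//B3LYP-D3(BJ)/def2-SVP in the gas phase.

The question of an intermediate concerns the path as a whole. In the calculation, the path runs in one stage.

The two new bonds come next, and each has its own place on the stretch. C4-C1 reaches half of its change at 62% of the stretch of the path in which the bonds change, and S9-C8 reaches half of its change at 53% of that stretch.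

Beyond the saddle point the same two pairs of atoms remain the ones to look at, now with the energy on the far side of the maximum. 75% into the stretch of the path in which the bonds change, the electronic energy at B3LYP-D3(BJ)/def2-SVP in the gas phase stands at 1.7 kcal/mol below the complex of the two partners; C4-C1 is 1.95 Å long (bond order 0.63), S9-C8 is 2.18 Å long (0.77). The point at 75% of that stretch is not the path's end: its energy stands 25.7 kcal/mol above the minimum at the product end of the path. The step has a reaction energy in electronic energy between the minima at the two ends of the path at B3LYP-D3(BJ)/def2-SVP in the gas phase that comes to -27.4 kcal/mol. B3LYP-D3(BJ)/def2-SVP puts this step's reaction energy too high: on the same geometries ωB97M-V/def2-TZVP gives -37.7 kcal/mol.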